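Notes to self on this one, starting with what sits around the reacting atoms as drawn. The reactant `C[N:6]1[C:1](=O)[CH2:9]/[C:5]1=C\N` is a four-membered lactam. N6 carries a methyl group. C1, the next ring atom, is the carbonyl carbon with its oxygen. C9 is a ring methylene with two hydrogens, between C1 and C5. C5 closes the ring back to N6 and carries an exocyclic double bond to an unlabelled carbon, and that carbon holds one hydrogen and an amino group. So the ring runs N6, C1, C9, C5, and all four of its atoms are reacting atoms.

The whole reaction as drawn: `C[N:6]1[C:1](=O)[CH2:9]/[C:5]1=C\N>>O=[C:1]=[CH2:9].C[N:6]=[C:5]=CN`. Its class: steps of two public data sets, computed anew, in which bonds between the same elements form, break and change their order in the same pattern.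

Two bonds break in this step, and they lie opposite each other in the ring: C9-C5, a carbon-carbon single bond, and N6-C1, the amide bond of the lactam. The other two ring bonds stay and change their order: C9-C1 rises to a double bond, and N6-C5 rises to a double bond. No hydrogen changes place, and the methyl group, the carbonyl oxygen and the amino group stay on the atoms that carry them in the reactant.

One molecule goes in and two come out. The first is ketene, `O=[C:1]=[CH2:9]`, in which C1 now bears two double bonds, one to its oxygen and one to C9. The second is a ketenimine, `C[N:6]=[C:5]=CN`, in which C5 now bears two double bonds, one to N6 and one to the carbon with the amino group. At the saddle point the reacting atoms form a ring of four atoms.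

Electronic energies in the gas phase, barriers from the minimum at the reactant end of the path; both levels on geometries from B3LYP-D3(BJ)/def2-SVP. This step's barrier is 76.8 kcal/mol at M06-2X/def2-TZVP and 77.3 kcal/mol at ωB97M-V/def2-TZVP: it moves by +0.5 kcal/mol. That move has a median of +0.6 kcal/mol in its class (85 steps computed alike) and runs from -0.3 kcal/mol to +1.7 kcal/mol in eight of ten: this step lies inside that span. For a next step of this class computed alike: add the class's median to the barrier at M06-2X/def2-TZVP and allow for 1.1 kcal/mol: in eight of ten or more of these steps the sum lay that near the barrier at ωB97M-V/def2-TZVP. This step's own sum, 77.4 kcal/mol, misses its barrier at ωB97M-V/def2-TZVP by 0.1 kcal/mol: within the allowance; with nothing added the two barriers lie 0.5 kcal/mol apart; this step is itself among the 85 steps counted.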